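`CC(C)[C:2]1=[C:3](C)[CH2:7][S:1](=O)(=O)[CH2:9]1`

Notes to self, so that I can rebuild this step from the drawing alone. The ring is five-membered: S1, C7, C3, C2, C9. S1 carries two doubly bonded oxygens and sits between the methylene carbons C7 and C9. C9 is attached to C2, which bears an isopropyl group. C7 is attached to C3, which bears a methyl group. C2 and C3 share the one carbon-carbon double bond of the ring, so the two sides of the sulfur differ only in those two groups.

The whole step, with labels on the atoms that react: `CC(C)[C:2]1=[C:3](C)[CH2:7][S:1](=O)(=O)[CH2:9]1>>CC(C)[C:2]([C:3](C)=[CH2:7])=[CH2:9].O=[S:1]=O`.

Now the bookkeeping, atom by atom. Sulfur leaves with both of its oxygens, as sulfur dioxide, `O=[S:1]=O`. That costs the ring two bonds: C9-S1 breaks and C7-S1 breaks. No bond forms between atoms that were unbonded, and no hydrogen moves: C7 and C9 keep both of theirs. What remains is a chain of four carbons, C9, C2, C3, C7, and the electrons have to be redistributed along it. C9-C2 rises to a double bond, C3-C7 rises to a double bond, and C2-C3 drops to a single bond. The carbon product is the open diene `[CH2:7]=[C:3](C)[C:2](=[CH2:9])C(C)C`, with C7 and C9 as its two methylene ends. One ring goes in and two molecules come out. So the drawing gives the full list of bond changes in a single step. How high is the pass for this extrusion?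

No structure was relaxed in a solvent: each number there rests on single points at the gas-phase geometries and is set against the gas phase; energies are electronic, at B3LYP-D3(BJ)/def2-SVP, the barrier counted from the minimum at the reactant end of the path; 0.5 kcal/mol or less counts as about the same.

The calculation finds a barrier of 21.3 kcal/mol in the gas phase for this step.

In the conductor-like model acetonitrile raises the barrier by 1.9 kcal/mol and toluene raises it by 1.1 kcal/mol.

In SMD acetonitrile raises the barrier by 2.1 kcal/mol and toluene raises it by 1.4 kcal/mol.

Which of the two continuum models is used, the conductor-like one or SMD, moves the barrier by no more than 0.5 kcal/mol for either solvent.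

The isopropyl group on C2 and the methyl group on C3 carry over into the diene with their own bonds untouched.

Charges are IAO charges.

The labelled atoms are S1, the methylene carbons C7 and C9, and the ring alkene carbons C2 and C3: at them C9-S1 and C7-S1 break, C9-C2 and C3-C7 rise to double bonds, and C2-C3 drops to a single bond.

The labelled atoms bear 0.65 e less charge, whatever its sign, at the transition state than at the reactant end of the path.

Take 100 steps computed alike whose labelled atoms bear over 0.10 e less charge, signs aside, at the transition state: acetonitrile in the conductor-like model lowers the barrier in 31 of them, leaves it about the same in 38 and raises it in 31; this step is among the 31 with the higher barrier; in SMD acetonitrile raises this step's barrier. B3LYP-D3(BJ)/def2-SVP puts this step's gas-phase barrier too low: on the same geometries ωB97M-V/def2-TZVP gives 35.8 kcal/mol.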